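`CO[CH2:2][C@@H:8](C)[O:6][CH:1]=[O:5]>>CO/[CH:2]=[CH:8]/C.[O:6]=[CH:1][OH:5]`

`CC(C)[CH2:2][C@H:8](C)[O:6][CH:1]=[O:5]>>CC(C)/[CH:2]=[CH:8]/C.[O:6]=[CH:1][OH:5]`

The pair shown is made of two reactions of a single class: each time, from left to right as drawn, an ester pyrolysis (syn elimination of an acid from a carboxylic or carbonic ester).

In the methoxymethyl member and the isobutyl member alike, the left-hand side is one molecule, a formate ester in which O6 joins C8 to C1 and O5 is the carbonyl oxygen on C1. The right-hand side of each is two molecules: formic acid, with O6 as its carbonyl oxygen and the former H2 on O5, and a second product with a carbon-carbon double bond between C2 and C8. H2-O5 forms, C2-C8 rises to a double bond and O6-C1 rises to a double bond. H2-C2 breaks, C8-O6 breaks and C1-O5 drops to a single bond. The one group that is changed is the substituent on C2: a methoxy group in the methoxymethyl member, an isopropyl group in the isobutyl member. On both sides it sits directly on C2, an atom whose bonds change: on the left-hand side on a methylene carbon next to C8, on the right-hand side on a carbon of the double bond.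

Lower means more negative or less positive, and a lower member is named only where the two differ by more than 1.0 kcal/mol; for both members the reaction energy is taken between the separate, relaxed molecules of the two sides, right-hand side less left-hand side; structures are not part of the comparison: reactants and products are those optimised at B3LYP-D3(BJ)/def2-SVP for both levels; the reaction energies compared are electronic ones, for the gas phase.

The methoxymethyl member's reaction energy at B3LYP-D3(BJ)/def2-SVP amounts to 16.7 kcal/mol, the isobutyl member's to 21.4 kcal/mol: a difference of 4.7 kcal/mol, and the methoxymethyl member lies lower.

Taken at ωB97M-V/def2-TZVP, the reaction energy is 14.7 kcal/mol in the methoxymethyl member's case and 18.8 kcal/mol in the isobutyl member's, so that the methoxymethyl member lies 4.1 kcal/mol lower.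

Subtracting the methoxymethyl member's reaction energy from the isobutyl member's gives the energy of a formal exchange: the isobutyl member's reaction forwards, the methoxymethyl member's backwards.

On going from B3LYP-D3(BJ)/def2-SVP to ωB97M-V/def2-TZVP the reaction energy of the methoxymethyl member shifts by -2.0 kcal/mol, the one of the isobutyl member by -2.6 kcal/mol; the difference between the two changes by 0.6 kcal/mol, from +4.7 kcal/mol to +4.1 kcal/mol.

From 216 reactions of this class 202 pairs were formed and counted: this change of level shifts a reaction energy by 1.5 kcal/mol and the difference within a pair by 0.7 kcal/mol, median sizes; in eight pairs out of ten the difference changes by at most 1.9 kcal/mol; ranking is possible at B3LYP-D3(BJ)/def2-SVP for 128 pairs: at ωB97M-V/def2-TZVP the ranking comes out the same in 105, opposite in none, too close to call in 23; this pair was itself counted for the class.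

On a further pair from this class, the difference at ωB97M-V/def2-TZVP can be put equal to the one at B3LYP-D3(BJ)/def2-SVP, a rule that is off by 1.9 kcal/mol or less eight times out of ten; of the 128 ranked pairs the ranking survives in 105; a difference changes by 0.7 kcal/mol in the median, a reaction energy on its own shifts by 1.5 kcal/mol: at least twice as much; the accuracy of either level is not what these counts test.

This pair: a change of 0.6 kcal/mol in the difference, within the 1.9 kcal/mol that covers eight pairs in ten; and the methoxymethyl member keeps the lower reaction energy from B3LYP-D3(BJ)/def2-SVP to ωB97M-V/def2-TZVP.

How often such an estimate holds was counted on some computed cases of the class; for further cases it may hold less often.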